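The question is which bonds have to be made and broken in `C=CC[N+:5](=[CH2:3])[O-:9].C[Se][CH:8]=[CH2:7]>>C=CC[N:5]1[CH2:3][CH2:7][C@H:8]([Se]C)[O:9]1`, and where this step stands in its class. As drawn, from left to right, this step is a 1,3-dipolar cycloaddition of a nitrone to an alkene. C3-C7 and O9-C8 form, and these are the two new bonds of the product side. C3-N5 drops to a single bond, and C7-C8 drops to a single bond; neither pair of atoms parts. On the left stands the nitrone `C=CC[N+:5](=[CH2:3])[O-:9]`: N5 bears the formal positive charge, the allyl group and a double bond to C3, a methylene end, while O9, bonded to N5, bears the formal negative charge. The second reactant is `[CH2:7]=[CH:8][Se]C`, an alkene with two different ends: C7 is a methylene end, and C8 carries one hydrogen and the methylseleno group. On the right stands one molecule, `C=CC[N:5]1[CH2:3][CH2:7][C@H:8]([Se]C)[O:9]1`, with neither formal charge left. Its five-membered ring runs from N5 through C3, C7, C8 and O9 back to N5. The methylseleno group stands on the ring carbon next to O9, and C3 and C7 are the two ring methylene groups. C8 is a stereocentre, and the product is drawn as a single configuration.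

Reaction energies are differences between the separate, relaxed molecules of the two sides; all energies are electronic energies in the gas phase; both levels are run on one set of geometries, from B3LYP-D3(BJ)/def2-SVP. This step's reaction energy reads -26.6 kcal/mol at B3LYP/def2-SVP and -33.3 kcal/mol at B3LYP-D3(BJ)/def2-SVP: a shift of -6.7 kcal/mol. Among the 482 steps counted for this class, shifts run from -9.0 kcal/mol to -6.1 kcal/mol in eight cases of ten, with a median of -7.4 kcal/mol; this step, one of those counted, lies inside that span. With a further step of this class in hand, its reaction energy at B3LYP/def2-SVP less 7.4 kcal/mol stands for the one at B3LYP-D3(BJ)/def2-SVP, allowing 1.6 kcal/mol, that span's farthest reach from its median; that margin is on the change of level alone. On this step: -26.6 kcal/mol less 7.4 kcal/mol gives -34.0 kcal/mol, where B3LYP-D3(BJ)/def2-SVP gives -33.3 kcal/mol; the two values lie 0.7 kcal/mol apart, inside the margin.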